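The forecaster's first thought went to the three-atom unit at the left of this reaction and to its two ends: `CC[CH:2]=[N+:8]=[N-:4].CC(C)(C)[C:3]#[C:5]C>>CC[C@H:2]1[N:8]=[N:4][C:3](C(C)(C)C)=[C:5]1C`.

The step drawn here, read from left to right, is a 1,3-dipolar cycloaddition of a diazo compound to an alkyne.

Partner A is `CC[CH:2]=[N+:8]=[N-:4]`, which bears C2, N4 and N8, and partner B is `C[C:5]#[C:3]C(C)(C)C`, which bears C3 and C5.

Read off the drawing, C2 bears an ethyl group, C3 a tert-butyl group and C5 a methyl group. The new bonds are C2-C5 and N4-C3, while C2-N8 drops to a single bond and C5-C3 drops from a triple to a double bond. The drawn product is a ring of five atoms.

What do we need to ask at this point? Three things: how high the barrier stands, how long the two forming bonds are at the transition state, and where on the path that point lies. Before any number, the reasons deserve a hearing.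

Start with the barrier. The forecaster reasoned that C2 was the nucleophilic end of the dipole. It reasoned that the ethyl group on C2 would raise the filled orbital of the dipole and make it a somewhat better nucleophile. The forecaster judged that this should help. It also judged that an alkyne with only alkyl groups and no electron-withdrawing group would give the addition no pull. The tert-butyl group would add a further cost as N4 moved in beside it.

What of the two forming bonds? The forecaster expected C2-C5 to be the more developed of the pair, since it joins the more nucleophilic end of the dipole to the more accessible alkyne carbon. It expected N4-C3 to trail because of the tert-butyl group and the weaker electron demand at N4. The forecaster expected a strongly exothermic step, and it reasoned that both forming bonds should still be long at the transition state. That would place the transition state early on the path.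

Now the calculation, and the height of the climb comes first. Unless something else is named, barriers are counted from the complex of the two partners and given in electronic energy, in the gas phase, at ωB97M-V/def2-TZVP//B3LYP-D3(BJ)/def2-SVP. How high is it, then? The computed step has a barrier that comes to 21.3 kcal/mol in electronic energy above the complex of the two partners at ωB97M-V/def2-TZVP//B3LYP-D3(BJ)/def2-SVP in the gas phase. The blind forecast of 19.0 kcal/mol for the barrier in electronic energy above the complex of the two partners at ωB97M-V/def2-TZVP//B3LYP-D3(BJ)/def2-SVP in the gas phase was 2.3 kcal/mol too low.

What does the whole step release? The calculation assigns it a reaction energy of -52.3 kcal/mol in electronic energy between the minima at the two ends of the path at ωB97M-V/def2-TZVP//B3LYP-D3(BJ)/def2-SVP in the gas phase.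

Does anything stand between the two ends of the path, such as an intermediate? The path has a single stage. The optimised saddle point has a single imaginary frequency of 416i cm-1. How is the motion in that mode shared out? C2-C5 makes up 62% of the stretching of the two forming bonds in the imaginary mode, and N4-C3 makes up 38% of the stretching of the two forming bonds in the imaginary mode.

Next the distances, one bond at a time. The optimised structure has C2-C5 measuring 2.28 Å at the transition state. The forecast of 2.22 Å for C2-C5 was 0.06 Å too short, which counts as a hit. The other forming bond comes next, with N4-C3 measuring 2.36 Å. The forecast of 2.50 Å for N4-C3 was 0.14 Å too long, which counts as a hit. A distance needs a yardstick, and the finished ring supplies it, with C2-C5 measuring 1.50 Å at the product end of the path and N4-C3 measuring 1.44 Å.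

Distances say where atoms stand, so what about the bonding itself? Bond orders are Wiberg bond orders in the IAO basis and charges are IAO charges, at B3LYP-D3(BJ)/def2-SVP. The bond order of C2-C5 at the transition state, 0.28, and that of N4-C3, 0.23, are about the same. And the bonds inside the partners? The same point shows a bond order of 1.31 for C2-N8 at the transition state, a bond order of 2.52 for C5-C3 and a bond order of 2.27 for N8-N4.

Has charge moved between the partners on the way there? Partner A has given up 0.08 e of charge at the transition state, and partner B has taken up 0.08 e of charge at the transition state. Where do the frontier orbitals of each partner lie? Partner A has the HOMO of partner A at -5.7 eV at B3LYP-D3(BJ)/def2-SVP and the LUMO of partner A at -1.2 eV at B3LYP-D3(BJ)/def2-SVP. Partner B has the HOMO of partner B at -6.8 eV at B3LYP-D3(BJ)/def2-SVP and the LUMO of partner B at 1.4 eV at B3LYP-D3(BJ)/def2-SVP. Which pairing offers the narrower gap? The gap from the HOMO of partner B to the LUMO of partner A at B3LYP-D3(BJ)/def2-SVP, 5.6 eV, is smaller than the gap from the HOMO of partner A to the LUMO of partner B at B3LYP-D3(BJ)/def2-SVP, 7.1 eV.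

One question remains: where on the path does the transition state stand? C2-C5 has made 28% of its change in bond order at the transition state, and N4-C3 has made 22% of its change in bond order. On average the two forming bonds stand at 25% of their change in bond order. The blind forecast that the transition state would be early holds: the transition state is early.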